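The benzyl member: `CO[C@H:7]1[C:6](=O)[CH:9]=[C:2]1Cc1ccccc1>>CO/[CH:7]=[C:2](/Cc1ccccc1)[CH:9]=[C:6]=O`. The trimethylsiloxy member: `CO[C@@H:7]1[C:6](=O)[CH:9]=[C:2]1O[Si](C)(C)C>>CO/[CH:7]=[C:2](/O[Si](C)(C)C)[CH:9]=[C:6]=O`.

The pair shown is made of two reactions of a single class: from left to right as drawn, an electrocyclic ring opening of a cyclobutenone to a vinylketene each time.

One thing is swapped between the two drawings: the group on C2, benzyl in the benzyl member and trimethylsiloxy in the trimethylsiloxy member. The left-hand side of each reaction is one molecule, a cyclobutenone, whose ring holds four carbon atoms. Going round that ring by label: C2 is doubly bonded to C9, C9 is joined to the carbonyl carbon C6, C6 is joined to C7, which bears the methoxy group and a hydrogen, and C7 is joined back to C2. The right-hand side of each is one open-chain molecule, the vinylketene, with the methoxy group at its C7 end and the ketene oxygen at its C6 end. For both members the same bonds change. C6-C7 breaks, and the ring is gone. C2-C7 rises to a double bond. C6-C9 rises to a double bond. C9-C2 drops to a single bond. The swapped group stands on C2 on both sides, attached through its methylene carbon in the benzyl member and through its oxygen in the trimethylsiloxy member. C2 is itself an atom whose bonds change, and it neighbours C7, one end of the broken bond.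

Both reaction energies are defined alike: the difference between the reactant and the product, each at its lowest located minimum, with the left-hand side subtracted; reactants and products keep the structures optimised at B3LYP-D3(BJ)/def2-SVP, at whichever level their energy is computed; lower means further towards the negative; at 1.0 kcal/mol or less apart, two reaction energies are too close to call; only the level changes; the reaction energies stay electronic and in the gas phase.

At M06-2X/def2-TZVP the benzyl member shows a reaction energy of -5.2 kcal/mol, the trimethylsiloxy member one of 2.8 kcal/mol: the benzyl member is lower in reaction energy by 8.0 kcal/mol.

The reaction energies at ωB97M-V/def2-TZVP are -2.6 kcal/mol (the benzyl member) and 5.5 kcal/mol (the trimethylsiloxy member); the benzyl member's reaction energy is the lower of the two, by 8.1 kcal/mol.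

On paper, the trimethylsiloxy member's reaction forwards and the benzyl member's backwards add up to an exchange, whose energy is the trimethylsiloxy member's reaction energy less the benzyl member's.

The step from M06-2X/def2-TZVP to ωB97M-V/def2-TZVP changes the reaction energy of the benzyl member by +2.6 kcal/mol and that of the trimethylsiloxy member by +2.7 kcal/mol; that takes the difference from +8.0 kcal/mol to +8.1 kcal/mol: a change of 0.1 kcal/mol.

From 307 reactions of this class 350 pairs were formed and counted: the median shift of a reaction energy is 2.4 kcal/mol in size, the median change of a difference 0.3 kcal/mol; eight in ten differences change by 0.6 kcal/mol or less; a lower member is named at M06-2X/def2-TZVP in 247 pairs; at ωB97M-V/def2-TZVP that member stays lower in 229, gives way in none, and the call is too close in 18; that count includes this pair.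

On a further pair from this class, no correction is applied: the difference at M06-2X/def2-TZVP is taken over at ωB97M-V/def2-TZVP, and eight times out of ten that misses by 0.6 kcal/mol or less; the lower member stays the lower in 229 of 247 pairs that can be ranked; the 0.3 kcal/mol of a difference compares with 2.4 kcal/mol for a reaction energy on its own: at least double; what is measured is the change of level, not the error of either level.

This pair's own difference changes by 0.1 kcal/mol between the two settings, within the rule's 0.6 kcal/mol; the ranking is the same both times: the benzyl member lies lower at M06-2X/def2-TZVP and at ωB97M-V/def2-TZVP.

How often such an estimate holds was counted on some computed cases of the class; for further cases it may hold less often.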